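`Br[C:2]#[N+:7][O-:5].C[C:8](C)=[CH:3]c1cccc(F)c1`

Two bonds have to be made, C2-C8 and O5-C3, and the step as drawn is `Br[C:2]#[N+:7][O-:5].C[C:8](C)=[CH:3]c1cccc(F)c1>>C[C:8]1(C)[C:2](Br)=[N:7][O:5][C@H:3]1c1cccc(F)c1`. Nothing drawn is cut apart in it: C8-C3 drops to a single bond, and C2-N7 goes from the triple bond on the left to the double bond on the right. The step drawn here, read from left to right, is a 1,3-dipolar cycloaddition of a nitrile oxide to an alkene.

I read the two partners straight off the drawing. `[O-:5][N+:7]#[C:2]Br` is a short chain: bromine on C2, C2 joined to N7, N7 joined to O5, with the plus charge drawn on N7 and the minus charge on O5. `C[C:8](C)=[CH:3]c1cccc(F)c1` is the alkene, with two methyl groups on C8, and one hydrogen and a fluorophenyl ring on C3; the fluorine stands meta to the ring carbon that carries C3. C2 and O5 are the two ends of the carbon-nitrogen-oxygen unit, so these ends have to reach the two alkene carbons: C2 goes to C8, the carbon with the two methyl groups, and O5 goes to C3, the carbon with the aryl ring. That closes a ring of five atoms, C2, N7, O5, C3 and C8, in the product `C[C:8]1(C)[C:2](Br)=[N:7][O:5][C@H:3]1c1cccc(F)c1`. The bromine stays on C2, the methyl groups stay on C8, and the aryl ring stays on C3, which keeps its hydrogen. O5 and N7 stay joined in the ring. What I want from a calculation is the cost of making those two bonds, and how they go on.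

Here the level is B3LYP-D3(BJ)/def2-SVP in the gas phase, energies are told in electronic energy and a barrier is measured from the complex of the two partners, save where something else is named. Charges are IAO charges and bond orders are Wiberg bond orders in the IAO basis.

The two distances to watch are C2-C8 and O5-C3. 3% of the way along the stretch of the path in which the bonds change, the electronic energy at B3LYP-D3(BJ)/def2-SVP in the gas phase lies 10.2 kcal/mol above the complex of the two partners; C2-C8 measures 2.57 Å (bond order 0.07), O5-C3 measures 2.62 Å (0.05).

Where does the transition state lie? The transition state lies at 25% of the stretch of the path in which the bonds change. How high is that point? The climb comes out as a 13.8 kcal/mol barrier in electronic energy above the complex of the two partners at B3LYP-D3(BJ)/def2-SVP in the gas phase. Beside it stands a 17.4 kcal/mol barrier in electronic energy above the complex of the two partners at ωB97M-V/def2-TZVP//B3LYP-D3(BJ)/def2-SVP in the gas phase. Is this transition state early or late, going by the two new bonds? Early or late is judged here by the bond orders: on average the two forming bonds have come 23% of their way at the transition state (early under 40%, late over 60%), which makes it early; the place on the way, in per cent of the stretch, is a second measure. Along the path the bonds change in one stage.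

Do C2-C8 and O5-C3 change together, or one after the other? Along the path C2-C8 changes before O5-C3. And at what place on the stretch does each of the two reach the middle of its change? C2-C8 reaches half of its change at 39% of the stretch of the path in which the bonds change, and O5-C3 reaches half of its change at 55% of that stretch.

For the two new ring bonds, the atoms to look at are once more C2 and C8, and O5 and C3. 97% of the way along the stretch of the path in which the bonds change, the electronic energy at B3LYP-D3(BJ)/def2-SVP in the gas phase lies 30.8 kcal/mol below the complex of the two partners; C2-C8 measures 1.56 Å (bond order 0.95), O5-C3 measures 1.63 Å (0.82).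

From the point at 97% of that stretch the energy has 11.1 kcal/mol yet to fall to the minimum at the product end of the path. The calculation gives a reaction energy of -41.9 kcal/mol in electronic energy between the minima at the two ends of the path at B3LYP-D3(BJ)/def2-SVP in the gas phase. B3LYP-D3(BJ)/def2-SVP puts this step's reaction energy too high: on the same geometries ωB97M-V/def2-TZVP gives -52.7 kcal/mol.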